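`C[C:4]1(C)[S:6][CH:7]=[CH:3][CH:9]=[C:5]1c1ccc([N+](=O)[O-])cc1>>C[C:4](C)=[C:5](c1ccc([N+](=O)[O-])cc1)/[CH:9]=[CH:3]\[CH:7]=[S:6]`

`C[C:4]1(C)[CH:5]=[CH:9][CH:3]=[CH:7][S:6]1>>C[C:4](C)=[CH:5]/[CH:9]=[CH:3]\[CH:7]=[S:6]`

The pair shown is made of two reactions of a single class: from left to right as drawn, a six-electron ring opening of a 2H-thiopyran, in which the bond from sulfur to the saturated ring carbon breaks, to an open-chain thiocarbonyl compound with a cis middle double bond each time.

Single change between the two: the 4-nitrophenyl member has a 4-nitrophenyl group on C5, and the hydrogen member has a hydrogen atom there. Left-hand side, both members: a six-membered ring of one sulfur atom and five carbon atoms. In ring order the atoms are S6, C7, C3, C9, C5, C4, and C4 carries two methyl groups. Right-hand side, both members: an open chain with the atoms in that same order, S6 at one end and C4 with its methyl groups at the other. Bond changes, told once for both members: S6-C4 breaks, and that is the one bond lost outright. S6-C7 rises to a double bond. C4-C5 rises to a double bond. C9-C3 rises to a double bond. C5-C9 drops to a single bond. C3-C7 drops to a single bond. Now the position of the changed group. C5 is itself an atom whose bonds change, and the group is bonded directly to it on both sides. On the left-hand side, C5 is the ring atom next to C4, the carbon that loses S6. On the right-hand side, C5 is an end of the new double bond to C4. In the 4-nitrophenyl member, the nitro group stands on the benzene carbon opposite the one bonded to C5, outside the set of atoms whose bonds change.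

One definition serves both members: right-hand side less left-hand side, taken between the reactant and the product, each at its lowest located minimum; the reaction energies compared are electronic ones, from the single level B3LYP-D3(BJ)/def2-SVP; the structures of reactants and products were optimised once, in the gas phase, and both media use them; which member has the lower, that is the more negative, reaction energy is said only for differences above 1.0 kcal/mol.

Taken in the gas phase, the reaction energy is 15.5 kcal/mol in the 4-nitrophenyl member's case and 10.9 kcal/mol in the hydrogen member's, so that the hydrogen member lies 4.6 kcal/mol lower.

The 4-nitrophenyl member has a reaction energy of 14.1 kcal/mol in a conductor-like polarizable continuum model of acetonitrile, the hydrogen member one of 8.2 kcal/mol: the hydrogen member is lower in reaction energy by 5.9 kcal/mol.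

Subtracting the 4-nitrophenyl member's reaction energy from the hydrogen member's gives the energy of a formal exchange: the hydrogen member's reaction forwards, the 4-nitrophenyl member's backwards.

Between the gas phase and the conductor-like model of acetonitrile the shifts in reaction energy are -1.4 kcal/mol for the 4-nitrophenyl member, -2.7 kcal/mol for the hydrogen member; with its sign, the difference is -4.6 kcal/mol before and -5.9 kcal/mol after the change, 1.3 kcal/mol apart.

For this class the count runs over 222 pairs, which draw on 205 reactions: the median sizes are 1.5 kcal/mol for the shift of a reaction energy and 0.6 kcal/mol for the change of a difference; in eight pairs out of ten the change stays at 1.3 kcal/mol or less; ranking is possible in the gas phase for 181 pairs: in the conductor-like model of acetonitrile the ranking comes out the same in 173, opposite in none, too close to call in 8; this pair is part of that count.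

Looking ahead to the next pair of this class, take the difference in the conductor-like model of acetonitrile to be its value in the gas phase: within 1.3 kcal/mol of that value eight times out of ten; the ranking is kept in 173 of 181 ranked pairs; for a single reaction energy the median shift is 1.5 kcal/mol, two times the difference's 0.6 kcal/mol or more; agreement between the two settings is counted; the accuracy of the continuum model is a separate matter.

For this pair the rule is off by 1.3 kcal/mol, a miss within the 1.3 kcal/mol that covers eight pairs in ten; and the hydrogen member keeps the lower reaction energy from the gas phase to the conductor-like model of acetonitrile.

How often such an estimate holds was counted on some computed cases of the class; for further cases it may hold less often.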